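`Cl[C:8]#[N+:4][N-:6]c1ccccc1.Br[C:5]#[CH:7]>>Cl[c:8]1[n:4][n:6](-c2ccccc2)[cH:7][c:5]1Br`

`Cl[C:8]#[N+:4][N-:6]c1ccccc1.C[C:5]#[CH:7]>>C[c:5]1[c:8](Cl)[n:4][n:6](-c2ccccc2)[cH:7]1`

The two reactions shown share their class: either one, taken from left to right as drawn, is a 1,3-dipolar cycloaddition of a nitrile imine to an alkyne.

One group separates the two reactions: the bromo member carries a bromine atom on C5 where the methyl member carries a methyl group. In each member the left-hand side holds two separate molecules. One is shared: the nitrile imine, with chlorine on C8, phenyl on N6, the chain C8, N4, N6, C8-N4 drawn as a triple bond and formal charges on N4 and N6. The other is the alkyne, with C5-C7 drawn as a triple bond, hydrogen on C7 and the changed group on C5. The right-hand side holds one molecule with a ring of five atoms: C8, N4, N6, C7 and C5. Two new bonds stand in it in both members, C8-C5 and N6-C7. The triple bonds between C8 and N4 and between C5 and C7 are gone; both atom pairs are now joined by ring bonds, and the formal charges on N4 and N6 are gone too. The changed group sits directly on an atom whose bonds change, on both sides. On the left-hand side C5 is an end of the triple bond; on the right-hand side C5 is a ring carbon bonded to C8 and C7, and the group stays on it.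

For both members the reaction energy is taken between the separate, relaxed molecules of the two sides, right-hand side less left-hand side; lower means further towards the negative; at 1.0 kcal/mol or less apart, two reaction energies are too close to call; neither the kind of energy nor the medium changes: each number is an electronic reaction energy in the gas phase; reactants and products keep the structures optimised at B3LYP-D3(BJ)/def2-SVP, at whichever level their energy is computed. The bromo member has a reaction energy of -116.0 kcal/mol at M06-2X/def2-TZVP, the methyl member one of -111.5 kcal/mol; the two differ by 4.5 kcal/mol, with the bromo member the lower. Taken at ωB97M-V/def2-TZVP, the reaction energy is -120.5 kcal/mol in the bromo member's case and -115.5 kcal/mol in the methyl member's, so that the bromo member lies 5.0 kcal/mol lower. The difference, the methyl member's reaction energy less the bromo member's, is itself a reaction energy: that of a formal exchange, the methyl member's reaction run forwards and the bromo member's run backwards. The step from M06-2X/def2-TZVP to ωB97M-V/def2-TZVP changes the reaction energy of the bromo member by -4.5 kcal/mol and that of the methyl member by -4.0 kcal/mol; the difference between the two changes by 0.5 kcal/mol, from +4.5 kcal/mol to +5.0 kcal/mol. For 190 counted pairs from 199 reactions of the class, signs aside, the median is 4.2 kcal/mol for a reaction energy's shift and 0.3 kcal/mol for a difference's change, and 0.6 kcal/mol bounds the change in eight pairs out of ten; for the 137 pairs that can be ranked at M06-2X/def2-TZVP, the ranking at ωB97M-V/def2-TZVP is the same in 130, reversed in none and too close to call in 7; this pair was itself counted for the class. For a pair of the class that was not counted, no correction is applied: the difference at M06-2X/def2-TZVP is taken over at ωB97M-V/def2-TZVP, and eight times out of ten that misses by 0.6 kcal/mol or less; in 130 of the 137 ranked pairs the lower member stays the same; for a single reaction energy the median shift is 4.2 kcal/mol: at least twice a difference's 0.3 kcal/mol; the accuracy of either level is not what these counts test. This pair: a change of 0.5 kcal/mol in the difference, within the 0.6 kcal/mol that covers eight pairs in ten; the bromo member stays the lower member, at M06-2X/def2-TZVP and at ωB97M-V/def2-TZVP.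

How often such an estimate holds was counted on some computed cases of the class; for further cases it may hold less often.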